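I begin with what is drawn: `c1ccccc1N(C([C:5]#[CH:7])=O)[C@@H](c1sccc1)C(=O)NC1CCCCC1.c1cc(ccc1F)C[N:6]=[N+:1]=[N-:4]>>c1cccc(N(C(=O)[c:5]2[n:4][n:1][n:6]([cH:7]2)Cc2ccc(F)cc2)[C@H](C(=O)NC2CCCCC2)c2sccc2)c1`. I read the left side. The substrate carries a triple bond between C5 and C7. C7 is the terminal carbon and bears a hydrogen. C5 is bonded to the amide carbonyl. In the fluorobenzyl azide the three nitrogens run N6, N1, N4. N6 is bonded to the benzylic carbon, N1 carries the formal positive charge, and N4 carries the formal negative one. Now the right side. C5, C7, N6, N1 and N4 make up one ring, and the amide carbonyl stands on C5. C7-N6 forms. C5-N4 forms. As drawn, the step is a cycloaddition of an azide to a terminal alkyne that gives the 1,4-triazole.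

Now I take up the forecast. The forecaster was given the structures, the changing bonds, the method and the questions, but no number. The forecaster reasoned that the azide must bend at N1 and that the alkyne must bend away from linearity. The forecaster judged that this distortion cost would dominate the barrier. The forecaster thought the amide carbonyl would lower the acceptor orbital of the alkyne. It reasoned that this would reduce the barrier somewhat. It thought a tertiary amide would conjugate less strongly than an ester. The forecaster argued that the large substrate could hold the azide through dispersion, and that part of this hold might be lost at the compact transition state. The forecaster concluded with one figure for the barrier.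

Then the geometry. The forecaster reasoned that the carbonyl would polarise the triple bond and make C7 the electrophilic end. It thought N6 would be the more nucleophilic end of the azide. The forecaster concluded that C7-N6 would be the shorter forming bond at the saddle point, and that C5-N4 would be the longer one.

I turn to the calculation. Both energies and geometries are those of the neural network potential OrbMol v2. The potential imitates ωB97M-V/def2-TZVPD. Geometries and energies both include a correction from a small network trained on like steps at the potential's target DFT level. Values are gas-phase electronic energy, measured from the complex of the two partners.

How high is this step? I find a barrier of 20.7 kcal/mol. The blind forecast of 20.0 kcal/mol for the barrier ended up 0.7 kcal/mol too low. The step also comes with a reaction energy of -70.7 kcal/mol between the minima at either end. Only one starting conformer and arrangement of the partners was followed.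

Next I want the bonds, one group at a time. Bond orders (Wiberg) and charges are those of GFN2-xTB. The two forming bonds show a C7-N6 bond order of 0.28 at the saddle point and a C5-N4 bond order of 0.22. The alkyne carbons show a C7-C5 bond order of 2.56. Inside the azide I find an N6-N1 bond order of 1.46 and an N1-N4 bond order of 2.12.

Now the lengths. The finished ring has C7-N6 at 1.34 Å in the path's last minimum and C5-N4 measuring 1.36 Å at the product end of the path. I go back to the saddle point and commit to one bond at a time. I find C7-N6 at 2.07 Å at the saddle. The guess of 2.07 Å for C7-N6 was right to the printed digit. For the other forming bond I find C5-N4 measuring 2.24 Å at the saddle point. The forecast of 2.30 Å for C5-N4 turned out 0.06 Å too long.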